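A: This molecule has a benzene ring fused to a ring holding a nitrogen, an oxygen and a carbonyl, and an amide chain leads from that benzene ring to a second benzene ring fused to an all-carbon ring, from which a cyclohexane ring hangs by a single bond.

B: Here it is: `c12ccc(NC([C@@](C(F)(F)F)(C[C@@:1]3([CH:6]4[CH2:7][CH2:5][CH2:4][CH2:2][CH2:3]4)c4c(cccc4)CCC3)O)=O)cc1c(C)noc2=O`. The amide nitrogen sits on the benzene ring of the heterocyclic pair, and the amide carbonyl leads to a carbon bearing hydroxyl and trifluoromethyl groups, from which a methylene links to C1. The moving part is the ring C6-C3-C2-C4-C5-C7, attached through the C6-C1 bond.

A: What happens here is a cyclohexane ring passing out of its chair.

B: On that ring, C6 alone carries a group, and C3, C2, C4, C5 and C7 carry hydrogens. Behind coordinates and energies stands the neural network potential OrbMol v2.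

A: The forecaster began from the cost of plain cyclohexane, paid in eclipsed torsions at a half-chair-like crest and in leftover torsional and flagpole strain in the twist-boat. The forecaster reasoned that the branches of C1 pressed on the hydrogens of C3 and C7 through gauche contacts, which raised the start a little and left some strain for twisting to relieve. The forecaster also saw that flattening around C6 pushed those branches toward eclipsing, yet judged that the ring could escape this cost by placing its eclipsed segment around C2 and C4. The barrier, the forecaster concluded, should stay near the parent value, perhaps slightly above it. In the twist-boat the forecaster gave C1 a pseudo-equatorial or isoclinal site clear of flagpole contact, with rotation about the C6-C1 bond easing the crowding as far as the side chain and the aromatic ring allowed. The end state was thus expected slightly below or near the parent gap.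

B: C1 on C6 is equatorial in the starting chair. A chair stands at the start and a twist-boat at the end. Numbers mean gas-phase electronic energy, counted from the first minimum. The ring crosses a 10.7 kcal/mol barrier. A single initial conformer lies behind the barrier. The step ends 4.9 kcal/mol above its start. The twist-boat sits behind a return barrier of 5.8 kcal/mol. The ring's puckering amplitude reads 0.59 Å at the top of the barrier, against 0.59 Å in the chair and 0.80 Å in the twist-boat. The potential was fitted to ωB97M-V with def2-TZVPD.

A: Now the forecast meets the numbers. For the barrier the forecast stood at 10.8 kcal/mol, 0.1 kcal/mol too high. The guess for the end minus the start, 5.3 kcal/mol, ended up 0.4 kcal/mol too high.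

B: The other chair lies beyond this step and was left out.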